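`O=c1o[cH:2][cH:5][cH:8][cH:7]1.Cc1ccc([CH:4]=[CH2:3])cc1>>Cc1ccc([C@H:4]2[C@@H:7]3C(=O)O[C@@H:2]([CH:5]=[CH:8]3)[CH2:3]2)cc1`

`O=c1o[cH:2][cH:5][cH:8][cH:7]1.c1coc([CH:4]=[CH2:3])n1>>O=C1O[C@H:2]2[CH:5]=[CH:8][C@@H:7]1[C@H:4](c1ncco1)[CH2:3]2`

One class holds both reactions shown: taken from left to right as drawn, either one is a Diels-Alder reaction of a 2-pyrone with an alkene.

Both reactions start from the same ring lactone, in which C2, C5, C8 and C7 run in sequence from the ring oxygen to the carbonyl carbon. In each, that lactone meets an alkene whose carbons are C4 and C3, with C3 as the methylene end. The left-hand side of each reaction therefore holds two separate molecules, and the right-hand side holds one bicyclic lactone. This product is a six-membered carbocycle spanned by a lactone bridge.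

The right-hand side has two bonds that the left-hand side lacks: C7-C4 forms and C2-C3 forms. No bond is gone as drawn. C4-C3 drops to a single bond, C7-C8 drops to a single bond, C5-C2 drops to a single bond, and C8-C5 rises to a double bond.

The one group that is changed stands on C4: a 4-methylphenyl group in the 4-methylphenyl member and an oxazol-2-yl group in the oxazol-2-yl member. On the left-hand side it sits on an alkene carbon. On the right-hand side it sits on that same atom, now a ring carbon bonded to C7 and C3. The group is thus attached directly to an atom whose bonds change. In the 4-methylphenyl member, the methyl group stands further off, opposite the point of attachment on the benzene ring. In the oxazol-2-yl member, the ring nitrogen and the ring oxygen flank the carbon attached to C4.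

Structures are not part of the comparison: reactants and products are those optimised at B3LYP-D3(BJ)/def2-SVP for both levels; lower means further towards the negative; at 1.0 kcal/mol or less apart, two reaction energies are too close to call; one definition serves both members: right-hand side less left-hand side, taken between the separate, relaxed molecules of the two sides; neither the kind of energy nor the medium changes: each number is an electronic reaction energy in the gas phase.

For the reaction energy at B3LYP/def2-SVP the calculation returns -13.6 kcal/mol for the 4-methylphenyl member and -15.0 kcal/mol for the oxazol-2-yl member; the two differ by 1.4 kcal/mol, with the oxazol-2-yl member the lower.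

At B3LYP-D3(BJ)/def2-SVP the reaction energy of the 4-methylphenyl member is -23.3 kcal/mol and that of the oxazol-2-yl member -23.8 kcal/mol; neither is named as the lower, since 0.5 kcal/mol is too close to call.

The difference, the oxazol-2-yl member's reaction energy less the 4-methylphenyl member's, is what a formal exchange would cost or give: the oxazol-2-yl member's reaction forwards together with the 4-methylphenyl member's backwards.

The 4-methylphenyl member's reaction energy shifts by -9.7 kcal/mol between B3LYP/def2-SVP and B3LYP-D3(BJ)/def2-SVP; the oxazol-2-yl member's shifts by -8.8 kcal/mol; the difference reads -1.4 kcal/mol at B3LYP/def2-SVP and -0.5 kcal/mol at B3LYP-D3(BJ)/def2-SVP and so changes by 0.9 kcal/mol.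

From 125 reactions of this class 178 pairs were formed and counted: the median shift of a reaction energy is 9.7 kcal/mol in size, the median change of a difference 0.7 kcal/mol; eight in ten differences change by 1.2 kcal/mol or less; for the 131 pairs that can be ranked at B3LYP/def2-SVP, the ranking at B3LYP-D3(BJ)/def2-SVP is the same in 112, reversed in none and too close to call in 19; this pair is part of that count.

In the case of one more pair from this class, carry the difference at B3LYP/def2-SVP over unchanged; eight times out of ten the difference at B3LYP-D3(BJ)/def2-SVP lies within 1.2 kcal/mol of that; in 112 of the 131 ranked pairs the lower member stays the same; single reaction energies are shifted at least twice as much, 9.7 kcal/mol against 0.7 kcal/mol in the median; the counts compare one setting with the other and give no verdict on either level.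

Held against that rule, this pair's difference changes by 0.9 kcal/mol, within the rule's 1.2 kcal/mol; the oxazol-2-yl member lies lower at B3LYP/def2-SVP, while at B3LYP-D3(BJ)/def2-SVP no lower member can be named.

How often such an estimate holds was counted on some computed cases of the class; for further cases it may hold less often.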